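`C[C:4]#[N+:8][CH2-:3].C[C:5]#[CH:2]`

A methyl group sits on C4 and a second one on C5 in the reaction `C[C:4]#[N+:8][CH2-:3].C[C:5]#[CH:2]>>C[C:4]1=[N:8][CH2:3][CH:2]=[C:5]1C`. On the left, C4 is triply bonded to N8, and N8 carries the formal positive charge. N8 is also joined to C3, a methylene end that carries the formal negative charge. In the other molecule, C5 is triply bonded to C2, a terminal carbon with one hydrogen. C3 and C2 carry hydrogens and no methyl group. On the right, the product `C[C:5]1=[CH:2][CH2:3][N:8]=[C:4]1C` is drawn with a five-membered ring and with no formal charges. Read in sequence around the ring, the atoms are C4, N8, C3, C2 and C5. C2 keeps its one hydrogen in the product, and C3 its two. The methyl groups are drawn unchanged on both sides of the arrow, and they stand on the neighbouring ring atoms C4 and C5. C4-C5 closes the ring on one side and C3-C2 on the other: these are the two bonds that form. C4 and C3 belong to one molecule, C5 and C2 to the other, so each new bond joins the two. C5-C2 and C4-N8 are each drawn triple on the left and double on the right.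

As drawn, from left to right, this step is a 1,3-dipolar cycloaddition of a nitrile ylide to an alkyne. The path runs in one stage. Unless something else is named, an energy here is an electronic energy at B3LYP-D3(BJ)/def2-SVP in the gas phase and a barrier is counted from the complex of the two partners. The bond orders are of Wiberg's kind, in the IAO basis.

Where does the transition state lie along the path? 27% of the stretch of the path in which the bonds change lies before the transition state. The two distances to read next are C4-C5 and C3-C2: the point at 26% of the stretch of the path in which the bonds change has an electronic energy at B3LYP-D3(BJ)/def2-SVP in the gas phase of 11.8 kcal/mol above the complex of the two partners, with 2.47 Å for C4-C5 (bond order 0.19), 2.50 Å for C3-C2 (0.20). How high is the barrier? The calculation gives a barrier that comes to 11.8 kcal/mol above the complex of the two partners, in electronic energy at B3LYP-D3(BJ)/def2-SVP in the gas phase. Beside it stands a barrier that comes to 13.2 kcal/mol above the complex of the two partners, in electronic energy at ωB97M-V/def2-TZVP//B3LYP-D3(BJ)/def2-SVP in the gas phase. How far have the two forming bonds changed at the transition state? At the transition state the two forming bonds stand, on average, at 20% of their change in bond order; under 40% counts as early and over 60% as late, so it is early; the per cent of the stretch measures something else, the place on the way.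

What bond orders do C4-C5 and C3-C2 reach at the middle of the stretch? The point at 49% of the stretch of the path in which the bonds change has an electronic energy at B3LYP-D3(BJ)/def2-SVP in the gas phase of 3.0 kcal/mol above the complex of the two partners, with 2.24 Å for C4-C5 (bond order 0.47), 2.19 Å for C3-C2 (0.53). Where do C4-C5 and C3-C2 stand at the close of the stretch in which the bonds change? The point at 100% of that stretch has an energy of -75.3 kcal/mol, with 1.65 Å for C4-C5 (bond order 0.98), 1.56 Å for C3-C2 (1.00). The path goes on beyond the point at 100% of that stretch: the energy there is still 12.5 kcal/mol above the minimum at the product end of the path. The step has a reaction energy that comes to -87.8 kcal/mol between the minima at the two ends of the path, in electronic energy at B3LYP-D3(BJ)/def2-SVP in the gas phase.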